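I read the drawing. One reaction is `CC/[CH:9]=[N+:1](/C)[CH2-:2].CO[C:4]#[CH:3]>>CC[C@H:9]1[N:1](C)[CH2:2][CH:3]=[C:4]1OC`. The other is `CC/[CH:9]=[N+:1](/C)[CH2-:2].OC[C:4]#[CH:3]>>CC[C@H:9]1[N:1](C)[CH2:2][CH:3]=[C:4]1CO`. The partner `[CH2-:2]/[N+:1](C)=[CH:9]\CC` is the same in both. It has a methylene end at C2, a methyl group on N1 and an ethyl group on C9. The alkyne carbon C3 bears hydrogen. C4 bears the group I change. In the methoxy member, oxygen sits directly on C4. In the hydroxymethyl member, a methylene carbon stands between C4 and the oxygen. The bonds that form are C9-C4 and C2-C3, so a five-membered ring closes. The changed group sits on C4, an atom that gains a bond.

What would one expect from these structures? The forecaster reasoned that the methoxy oxygen would push electron density into the triple bond. It reasoned that this would make the alkyne a poorer acceptor. The forecaster expected C3 to become the electron-rich end of that alkyne. It argued that C3 would have to receive the charge-bearing carbon C2. The forecaster expected that mismatch to raise the methoxy barrier. The forecaster thought bending the methoxy alkyne would also sacrifice some conjugation. It thought the hydroxymethyl alkyne would behave like a simple alkyl alkyne. It pictured the hydroxyl hydrogen leaning toward the partner for a small extra stabilisation. The forecaster expected the hydroxymethyl member to have the lower barrier and guessed the size of the gap.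

The setting, unless another is named: electronic energy, ωB97M-V/def2-TZVP//B3LYP-D3(BJ)/def2-SVP, the gas phase, with a barrier measured from the separated molecules. The blind forecast that the hydroxymethyl member would have the lower barrier holds: the barrier in electronic energy above the separated molecules at ωB97M-V/def2-TZVP//B3LYP-D3(BJ)/def2-SVP in the gas phase for the hydroxymethyl member, -0.3 kcal/mol, is lower than that for the methoxy member, 1.2 kcal/mol. On the size of the gap, the blind forecast of 3.0 kcal/mol for the gap by which the hydroxymethyl member would lie below the other, both barriers taken in electronic energy above the separated molecules at ωB97M-V/def2-TZVP//B3LYP-D3(BJ)/def2-SVP in the gas phase, came out 1.5 kcal/mol too large, which counts as a hit. In the calculation, the barrier in electronic energy above the separated molecules at ωB97M-V/def2-TZVP//B3LYP-D3(BJ)/def2-SVP in the gas phase of the hydroxymethyl member lies 1.5 kcal/mol below that of the methoxy member.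

Each transition state comes next. The charges are IAO charges and the bond orders are of Wiberg's kind, in the IAO basis, at B3LYP-D3(BJ)/def2-SVP. The group stands on C4. I take C9-C4 now. C9-C4 at the transition state of the hydroxymethyl member, 2.54 Å, is longer than that bond at the transition state of the methoxy member, 2.41 Å. Then C2-C3, the other new bond. C2-C3 at the transition state of the methoxy member, 2.77 Å, is longer than that bond at the transition state of the hydroxymethyl member, 2.52 Å. How do the two bonds stand within each member? At the transition state of the methoxy member, C9-C4 and C2-C3 are about equally far along. At the transition state of the hydroxymethyl member, C2-C3 and C9-C4 are about equally far along. And the place on the path? The transition state is early in both members.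

I look once more at the barriers. The barrier in electronic energy above the separated molecules at B3LYP-D3(BJ)/def2-SVP in the gas phase for the methoxy member, -1.3 kcal/mol, is higher than that for the hydroxymethyl member, -3.1 kcal/mol. Where does each step end? The reaction energy in electronic energy between the separate, relaxed molecules of the two sides at ωB97M-V/def2-TZVP//B3LYP-D3(BJ)/def2-SVP in the gas phase for the methoxy member, -97.5 kcal/mol, is lower than that for the hydroxymethyl member, -87.7 kcal/mol.

Now the charges. I start where the group sits. The charge on C4 at the transition state of the hydroxymethyl member, -0.10 e, is more negative than that at the transition state of the methoxy member, 0.11 e. The partner's carbons come next. The two members are about the same in the charge on C9 and the charge on C2, all at the transition state. I finish at the terminal alkyne carbon. The charge on C3 at the transition state of the hydroxymethyl member, -0.27 e, is more positive than that at the transition state of the methoxy member, -0.38 e. Does the charge on C3 go along with the barrier?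

In this pair the lower barrier in electronic energy above the separated molecules at ωB97M-V/def2-TZVP//B3LYP-D3(BJ)/def2-SVP in the gas phase goes with the less negative charge on C3 at the transition state.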